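The bonds to be made and broken can be read off the drawn reaction, with labels on the reacting atoms: `C[C:8]1=[C:1](C)[C@H:6](c2ccoc2)[C:5]1=O>>C[C:8](/[C:1](C)=[CH:6]\c1ccoc1)=[C:5]=O`. The step drawn here, read from left to right, is an electrocyclic ring opening of a cyclobutenone to a vinylketene. C5-C6 is the one bond that breaks. The other changes lie between atoms that are already joined: C5-C8 rises to a double bond, C1-C6 rises to a double bond, and C8-C1 drops to a single bond.

The reactant is a ring of four carbon atoms, running C8, C1, C6, C5 and back to C8. C5 is the ring's carbonyl carbon and carries the oxygen. C8 and C1 are the two ends of the ring's double bond, and each bears a methyl group. C6 lies between C1 and C5 and is the one saturated carbon of the ring. It bears one hydrogen and a furan ring, attached through a furan carbon that has no bond to the furan oxygen, and it is a stereocentre as drawn. The furan ring and both methyl groups appear unchanged on the two sides of the reaction.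

The product is an open chain with a ketene at one end: C5 now bears its oxygen and a double bond to C8. At the other end, C6 is a stereocentre no longer, and keeps its hydrogen and furan ring on a double bond to C1. As drawn, the furan ring and C8 stand on the same side of the C1-C6 double bond, with the methyl group of C1 on the opposite side.

Both barriers are electronic energies in the gas phase, counted from the minimum at the reactant end of the path, on geometries from B3LYP-D3(BJ)/def2-SVP. The barrier of this step: 30.9 kcal/mol at M06-2X/def2-TZVP; 32.2 kcal/mol at ωB97M-V/def2-TZVP; the move, +1.3 kcal/mol. Of its class 95 steps are computed alike: for them that move has a median of +1.0 kcal/mol, and eight of ten lie between +0.6 kcal/mol and +1.5 kcal/mol: this step lies inside that span. In eight of ten or more of these steps the class's median, added to the barrier at M06-2X/def2-TZVP, gave the barrier at ωB97M-V/def2-TZVP to within 0.5 kcal/mol: on a next step of the class computed alike allow for that much. This step's own sum, 31.9 kcal/mol, misses its barrier at ωB97M-V/def2-TZVP by 0.3 kcal/mol: within the allowance; with nothing added the two barriers lie 1.3 kcal/mol apart; this step is one of the 95 steps counted.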